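Which bonds have to be made and broken in this step, `CO/[C:4](=[N:9]\C)[N-:6][N+:8]#[C:2]c1ccncc1>>CO[c:4]1[n:9](C)[c:2](-c2ccncc2)[n:8][n:6]1`?

The step drawn here, read from left to right, is a ring closure of an N-imidoyl nitrile imine to a 4H-1,2,4-triazole.

One bond has to be made, C2-N9, and the drawing marks no bond as broken. Among the bonds between atoms already joined, and with the ring drawn in its alternating form, N6-C4 rises to a double bond and C4-N9 drops to a single bond. C2-N8 is a triple bond on the reactant side and a double bond on the product side.

The reactant is an open chain ending in a pyridine ring. C4 carries a methoxy group, has a double bond to N9 and a single bond to N6. N9 bears a methyl group. N6 has a formal negative charge and is joined to N8, which has a formal positive charge and the triple bond to C2. C2 carries the pyridine ring through the carbon para to its ring nitrogen.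

The product is a neutral triazole, a ring of five atoms with no formal charges. Going round, the ring holds C4, N9, C2, N8 and N6. N9 has three bonds, to its methyl group, to C4 and to C2. C2 has three neighbours: N8, N9 and the pyridine carbon.

Electronic energies in the gas phase are used throughout; the geometries come from B3LYP-D3(BJ)/def2-SVP and stay the same at both levels; reaction energies are differences between the reactant and the product, each at its lowest located minimum.

For this step the calculation gives a reaction energy of -51.7 kcal/mol at B3LYP-D3(BJ)/def2-SVP and of -49.7 kcal/mol at B3LYP-D3(BJ)/def2-TZVP; that is a shift of +2.0 kcal/mol.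

Over 65 counted steps of this class, the median shift is +1.7 kcal/mol and eight of ten fall between +1.0 kcal/mol and +2.2 kcal/mol; among those counted, this step lies inside that span.

For a further step in this class, the estimate of the reaction energy at B3LYP-D3(BJ)/def2-TZVP is the value at B3LYP-D3(BJ)/def2-SVP plus 1.7 kcal/mol, with a margin of 0.7 kcal/mol, that span's farthest reach from its median; that margin is on the change of level alone.

Worked on this step, -51.7 kcal/mol plus 1.7 kcal/mol makes -50.0 kcal/mol; the calculation at B3LYP-D3(BJ)/def2-TZVP has -49.7 kcal/mol, a gap of 0.3 kcal/mol, inside the margin; taken over unchanged, the value at B3LYP-D3(BJ)/def2-SVP would lie 2.0 kcal/mol from the one at B3LYP-D3(BJ)/def2-TZVP. B3LYP-D3(BJ)/def2-TZVP puts this step's reaction energy too high: on the same geometries ωB97M-V/def2-TZVP gives -59.5 kcal/mol.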